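How high is the barrier of this step, and what does its transition state look like?

Let me start with what the forecaster could see, and what it could not. It saw the structures, the bonds that change, the level, the medium and the question. It saw no number of the calculation. You can put yourself in the same place, so here is the step as drawn: `c1cncc(C/[C:3](=[O+:9]/[O-:1])[CH2:7]c2cccnc2)c1>>c1cncc(C/[C:3]([O:9][OH:1])=[CH:7]\c2cccnc2)c1`.

Read the left side slowly. C3 is doubly bonded to O9, and O9 carries O1. O9 has a formal positive charge and O1 a formal negative one. C3 also bears two carbon groups, each with a pyridine ring on it. One of those carbons is C7, which holds H7. On the right side the former H7 stands on O1, and the formal charges are gone. So H7-O1 forms and H7-C7 breaks. C7-C3 rises to a double bond, and C3-O9 drops to a single bond. As drawn, from left to right, this step is a 1,4-shift of a hydrogen from the syn alkyl group of a carbonyl oxide to its end oxygen.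

What would somebody make of this from the structures alone? The forecaster reasoned that the negatively charged O1 would abstract H7 from C7. It expected the new double bond to be conjugated with the pyridine ring on C7, and it thought that this conjugation would be partly developed at the transition state. That conjugation should lower the barrier relative to a simple alkyl-substituted carbonyl oxide. The pyridine ring should also make H7 slightly more acidic, which should help the transfer to oxygen. The forecaster concluded that the barrier should lie somewhat below that of an unactivated carbonyl oxide. For the geometry, the forecaster pictured H7 roughly midway between C7 and O1. It expected H7-C7 to be stretched beyond a normal length and H7-O1 to be still longer than a normal bond. Since the step should run strongly downhill, the forecaster judged that the transition state would be central. It also expected H7-C7 to be a little longer than H7-O1 there.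

Now we can turn to the calculation, energies first. For everything that follows, the level is B3LYP-D3(BJ)/def2-TZVP//B3LYP-D3(BJ)/def2-SVP in the gas phase and the energies are given in electronic energy, unless something else is named; a barrier is counted from the reactant at its lowest located minimum. The calculation gives a barrier of 14.5 kcal/mol in electronic energy above the reactant at its lowest located minimum at B3LYP-D3(BJ)/def2-TZVP//B3LYP-D3(BJ)/def2-SVP in the gas phase. The blind forecast of 15.0 kcal/mol for the barrier in electronic energy above the reactant at its lowest located minimum at B3LYP-D3(BJ)/def2-TZVP//B3LYP-D3(BJ)/def2-SVP in the gas phase was 0.5 kcal/mol too high, which counts as a hit. The step as a whole has a -16.5 kcal/mol reaction energy in electronic energy between the separate, relaxed molecules of the two sides at B3LYP-D3(BJ)/def2-TZVP//B3LYP-D3(BJ)/def2-SVP in the gas phase.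

Next, follow the hydrogen itself. The path opens with H7-C7 at 1.11 Å at the reactant end of the path. The optimised transition state has H7-C7 at 1.34 Å at the transition state. The forecast of 1.33 Å for H7-C7 was 0.01 Å too short, which counts as a hit. Now look at the other bond to the moving hydrogen. That same structure has H7-O1 at 1.37 Å. The forecast of 1.27 Å for H7-O1 was 0.10 Å too short, which counts as a hit. The path then reaches H7-O1 at 0.97 Å at the product end of the path.

Lengths are one view of the saddle point, and the electrons give another. Charges are IAO charges and bond orders are Wiberg bond orders in the IAO basis, at B3LYP-D3(BJ)/def2-SVP. The moving hydrogen opens with a charge of 0.18 e on H7 at the reactant end of the path and then has a charge of 0.25 e on H7 at the transition state. Its carbon neighbour has a charge of -0.28 e on C7 at the reactant end of the path and then a charge of -0.34 e on C7 at the transition state.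

How far have the bonds come by then? The saddle point carries a bond order of 0.50 for H7-C7 and a bond order of 0.36 for H7-O1. Among the heavy atoms the same structure shows a bond order of 1.26 for C7-C3 and a bond order of 1.34 for C3-O9. H7-C7 has made 44% of its change in bond order, and H7-O1 has made 40% of its change in bond order. The two forming and breaking bonds have made 42% of their change in bond order on average. At the transition state, H7-C7 and H7-O1 are about equally far along, and along the path the bonds change in one stage. The blind forecast that the transition state would be central holds: the transition state is central.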